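`Br[c:9]1[cH:8][cH:4]o[cH:3]1.CO/[CH:7]=[CH:5]/C#N>>CO[C@H:7]1[C@H:4]2O[C@H:3]([C:9](Br)=[CH:8]2)[C@@H:5]1C#N`

`Br[c:9]1[cH:8][cH:4]o[cH:3]1.N#C/[CH:5]=[CH:7]/C(F)(F)F>>N#C[C@H:5]1[C@@H:3]2O[C@@H:4]([CH:8]=[C:9]2Br)[C@@H:7]1C(F)(F)F`

Read from left to right, both reactions drawn here are of one class: each is a Diels-Alder reaction.

Both reactions start from the same diene, a furan ring with a bromine on C9. The ring oxygen joins C3 and C4, C3 is bonded to C9, C9 to C8, and C8 to C4. The partner in both is an alkene with its double bond at C7-C5 and a cyano group on C5. In the methoxy member and the trifluoromethyl member alike, two bonds form: C4-C7 and C3-C5. No bond breaks outright. The drawn double bonds shift instead: C4-C8 drops to a single bond, C9-C3 drops to a single bond, C7-C5 drops to a single bond, and C8-C9 rises to a double bond. The one group that differs sits directly on C7, a reacting atom and an end of the new bond C4-C7. The methoxy member carries a methoxy group there, attached through its oxygen, and the trifluoromethyl member carries a trifluoromethyl group, attached through its carbon. Each product is a bridged bicyclic ether: a new six-membered carbon ring of C3, C9, C8, C4, C7 and C5, with the old furan oxygen spanning C3 and C4. The bromine stays on C9, the cyano group on C5, and the varied group on C7.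

The kind of energy and the level stay the same throughout: electronic energy, at B3LYP-D3(BJ)/def2-SVP; one set of geometries, from the gas phase, serves both media; which barrier is the lower is said only for gaps over 1.0 kcal/mol; the zero of both barriers is the separated molecules.

In the gas phase, the methoxy member has a barrier of 24.7 kcal/mol and the trifluoromethyl member one of 12.2 kcal/mol: the two lie 12.5 kcal/mol apart, and the trifluoromethyl member has the lower barrier.

The methoxy member's barrier stands at 25.2 kcal/mol and the trifluoromethyl member's at 11.7 kcal/mol in a conductor-like polarizable continuum model of toluene; between the two lies a gap of 13.5 kcal/mol, the trifluoromethyl member being the lower.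

From the gas phase to the conductor-like model of toluene the methoxy member's barrier moves by +0.5 kcal/mol and the trifluoromethyl member's by -0.5 kcal/mol: the gap (the trifluoromethyl member's barrier less the methoxy member's) goes from -12.5 kcal/mol to -13.5 kcal/mol and so moves by 1.0 kcal/mol.

Over 3,493 counted pairs, made of 3,736 reactions of this class, barriers move by 0.4 kcal/mol in the median, gaps by 0.2 kcal/mol, each taken without its sign; in eight of ten pairs the gap moves by 0.5 kcal/mol at most; among the 2,041 pairs with a called gap in the gas phase the order is the same in the conductor-like model of toluene for 1,891, the other way round for none and too close to call for 150; this pair is one of those counted.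

As for a further pair of this class, take the gap in the gas phase as the estimate of the gap in the conductor-like model of toluene, usually to within 0.5 kcal/mol; against a gap's 0.2 kcal/mol, a barrier's own median move is 0.4 kcal/mol: twice as much or more; none of these numbers says how accurate the continuum model is.

With 1.0 kcal/mol, the move of this pair's gap lies beyond the 0.5 kcal/mol that eight of ten keep; and the order stands: the lower barrier is the trifluoromethyl member's in the gas phase and in the conductor-like model of toluene.

How often such an estimate holds was counted on some computed cases of the class; for further cases it may hold less often.

Each member's transition state is the endo one; the exo paths are not compared here.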